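Which bonds change, and between which labelled atoms, in the step `C1CC1[N+:4](=[CH2:5])[O-:9].CN(C)[C:2]#[N:1]>>CN(C)[C:2]1=[N:1][CH2:5][N:4](C2CC2)[O:9]1`? The step drawn here, read from left to right, is a 1,3-dipolar cycloaddition of a nitrone to a cyano group.

The nitrone `[CH2:5]=[N+:4]([O-:9])C1CC1` carries a cyclopropyl group on N4, and N4 also holds O9 and the methylene carbon C5. As drawn, N4 bears a formal positive charge and O9 a formal negative charge, and C5 bears two hydrogens and a double bond to N4. The second molecule `CN(C)[C:2]#[N:1]` holds the cyano group, with C2 and N1 joined by a triple bond. C2 bears a dimethylamino group, and N1 is terminal. Two bonds form. The new bond C5-N1 links the methylene end of the nitrone to the nitrogen of the cyano group, and the new bond O9-C2 links the oxygen of the nitrone to the carbon of the cyano group. C5-N4 drops to a single bond. N1-C2, a triple bond as drawn in the second molecule, is a double bond in the product `CN(C)[C:2]1=[N:1][CH2:5][N:4](C2CC2)[O:9]1`. That product has no formal charges and contains a five-membered ring of O9, C2, N1, C5 and N4.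

One level serves throughout, B3LYP-D3(BJ)/def2-SVP, and the energies are electronic; the zero of every barrier is the separated molecules; a solvent model enters by single points alone, on the geometries optimised in the gas phase. For this step a barrier of 9.4 kcal/mol in the gas phase stands beside one of 12.4 kcal/mol in a conductor-like polarizable continuum model of toluene; the shift with the change of medium is +3.0 kcal/mol. Taking the 56 counted steps of the class together, this change of medium moves the barrier by +2.2 kcal/mol in the median; +0.9 kcal/mol to +3.3 kcal/mol covers eight of ten steps; this step belongs to those counted and lies within that span. Should a further step of the class come up, the barrier in the gas phase plus 2.2 kcal/mol serves as the estimate of the one in the conductor-like model of toluene; that estimate has a margin of 1.3 kcal/mol (so far does the span reach from its median); what the margin covers is the shift's spread among the counted steps, not a model's error; more than half of the median shift is margin here (1.3 kcal/mol of 2.2 kcal/mol): the direction carries to a further step, the size much less so. For the step at hand, 9.4 kcal/mol plus 2.2 kcal/mol gives 11.6 kcal/mol, beside 12.4 kcal/mol computed in the conductor-like model of toluene, so that 0.8 kcal/mol lies between the two, inside the margin; without the 2.2 kcal/mol of the rule the gap is 3.0 kcal/mol.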